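`O=C1CC[N+:1](=[CH2:2])[N-:9]1.COC[CH:8]=[CH2:5]>>COC[C@H:8]1[CH2:2][N:1]2CCC(=O)[N:9]2[CH2:5]1`

`O=C1CC[N+:1](=[CH2:2])[N-:9]1.C1CC1[CH:8]=[CH2:5]>>O=C1CC[N:1]2[CH2:2][C@H:8](C3CC3)[CH2:5][N:9]12`

Read from left to right, both reactions drawn here are of one class: each is a 1,3-dipolar cycloaddition of an azomethine imine to an alkene.

One group is swapped between the two drawings: the methoxymethyl member has a methoxymethyl group on C8 of the alkene, and the cyclopropyl member has a cyclopropyl group on that same carbon. Everything else is identical. In the methoxymethyl member, the group is a methylene joined to the oxygen of a methyl ether. In the cyclopropyl member, it is a three-membered carbon ring. The dipole is the same molecule in both members: a five-membered lactam ring holding two neighbouring nitrogens. N1 carries the positive charge and a double bond out of the ring to the methylene carbon C2. N9 carries the negative charge and is joined to the carbonyl carbon. In the alkene, the terminal methylene C5 is double-bonded to C8, which holds one hydrogen and the swapped group. Two bonds form in both members, C2-C8 and N9-C5. C2-N1 drops to a single bond, and C8-C5 drops to a single bond. The swapped group therefore sits directly on a reacting atom, one that gains a bond. Each product is a neutral bicycle of two five-membered rings that share the nitrogen-nitrogen bond. In it, C8 is a stereocentre lying between C2 and C5.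

Both members' barriers are counted from the separated molecules; no structure is optimised anew for the other kind of energy: geometries and harmonic frequencies are those of B3LYP-D3(BJ)/def2-SVP; the barriers are given at B3LYP-D3(BJ)/def2-SVP, in the gas phase, all of them; a gap is called only where it is larger than 1.0 kcal/mol; the zero-point-corrected energy is the electronic energy plus the zero-point energy of the harmonic vibrations.

For the methoxymethyl member the barrier in electronic energy is 4.3 kcal/mol, for the cyclopropyl member it is 7.7 kcal/mol; the gap is 3.4 kcal/mol, and the lower barrier is the methoxymethyl member's.

The barriers in the zero-point-corrected energy are 6.4 kcal/mol for the methoxymethyl member and 9.4 kcal/mol for the cyclopropyl member: the methoxymethyl member has the lower barrier, by 3.0 kcal/mol.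

With the change of the kind of energy the methoxymethyl member's barrier moves by +2.1 kcal/mol and the cyclopropyl member's by +1.7 kcal/mol; the gap between the two, counted as the cyclopropyl member's barrier less the methoxymethyl member's, changes from +3.4 kcal/mol to +3.0 kcal/mol, by 0.4 kcal/mol.

Among 66 counted pairs that 96 reactions of the class form, 1.6 kcal/mol is the median size of a barrier's move and 0.2 kcal/mol that of a gap's; eight of ten gaps move by 0.4 kcal/mol or less; 42 of the pairs have a gap that is called in electronic energy: in the zero-point-corrected energy the order is kept in 42 of these, turned round in none and too close to call in none; the count takes in this pair too.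

For a further pair of this class, the estimate of the gap in the zero-point-corrected energy is the gap in electronic energy, to within 0.4 kcal/mol in eight cases of ten; against a gap's 0.2 kcal/mol, a barrier's own median move is 1.6 kcal/mol: twice as much or more; what is counted is what the change of the kind of energy does to a pair's gap, not the error of the harmonic treatment.

Worked on this pair: a move of 0.4 kcal/mol, within the allowance of 0.4 kcal/mol; the pair's order holds: the methoxymethyl member has the lower barrier in electronic energy and in the zero-point-corrected energy.

How often such an estimate holds was counted on some computed cases of the class; for further cases it may hold less often.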